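Read from the drawing, `c1cc(-c2ccncc2)[n:1][c:8]([N:9]=[N+:6]=[N-:2])c1>>c1cc(-c2ccncc2)[n:1]2[n:2][n:6][n:9][c:8]2c1` calls for one new bond, N1-N2, and for the breaking of none. As drawn, from left to right, this step is an azide-tetrazole ring closure.

The molecule on the left is a pyridine ring with a substituent on each of the two carbons that flank its ring nitrogen, N1. One of these carbons, C8, bears the azide group, a chain of three nitrogens attached through N9, with N6 in the middle and N2 at the free end. The chain is drawn with two double bonds, a formal positive charge on N6 and a formal negative charge on N2. The other flanking carbon bears a second pyridine ring, joined through the carbon opposite that ring's nitrogen. On the left, N1 has two neighbours, C8 and this substituted carbon.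

The molecule on the right is a fused bicycle without formal charges. The new bond N1-N2 joins the free end of the chain to the ring nitrogen and closes a five-membered ring of N1, N2, N6, N9 and C8, four nitrogens and one carbon, which is a tetrazole ring. This ring shares N1 and C8 with the six-membered ring. N1 now has three neighbours, with N2 as the third. C8-N9, a single bond on the left, gains double-bond character as a bond of the new ring. N6-N2, drawn double on the left, also stands in that ring.

Each reaction energy is taken between the reactant and the product, each at its lowest located minimum; electronic energies in the gas phase are used throughout; one set of geometries, optimised at B3LYP-D3(BJ)/def2-SVP, serves both levels. From B3LYP-D3(BJ)/def2-SVP to ωB97M-V/def2-TZVP this step's reaction energy goes from 3.9 kcal/mol to -1.9 kcal/mol, a shift of -5.8 kcal/mol; the reaction energy's sign turns between the two levels. Within the class, over 401 counted steps, the median shift is -5.7 kcal/mol and eight of ten fall between -6.2 kcal/mol and -5.1 kcal/mol; this step is among those counted and lies inside that span. Given a further step of the class, take 5.7 kcal/mol off its reaction energy at B3LYP-D3(BJ)/def2-SVP to estimate the one at ωB97M-V/def2-TZVP, with a margin of 0.6 kcal/mol, that span's farthest reach from its median; it is the shift's spread that the margin measures: how near either level comes to the true value is another matter. For this step the rule yields 3.9 kcal/mol less 5.7 kcal/mol, that is -1.8 kcal/mol; at ωB97M-V/def2-TZVP the calculation gives -1.9 kcal/mol; the two values lie 0.1 kcal/mol apart, inside the margin.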